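In `C[C:9]#[N+:6][S-:3].CC[C:7](C1CC1)=[O:1]>>CC[C@@:7]1(C2CC2)[S:3][N:6]=[C:9](C)[O:1]1` the bonds that have to be made are C9-O1 and S3-C7. As drawn, from left to right, this step is a 1,3-dipolar cycloaddition of a nitrile sulfide to a carbonyl group.

The nitrile sulfide `C[C:9]#[N+:6][S-:3]` carries its reacting atoms in the sequence C9, N6, S3. C9 bears a methyl group and is joined to N6 by a triple bond. N6 has a formal positive charge and is joined by a single bond to S3, which has a formal negative charge and bears nothing else. The two ends of this sequence are therefore C9 and S3. The partner is the ketone `CC[C:7](=[O:1])C1CC1`. Its carbonyl carbon C7 bears an ethyl group and a cyclopropyl group, and it is joined by a double bond to O1, which bears nothing else.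

The two molecules join end to end: the sulfur end of the nitrile sulfide bonds to the carbonyl carbon, and its carbon end bonds to the carbonyl oxygen. No bond breaks as drawn. Two bonds change their order: O1-C7 drops to a single bond, and C9-N6, a triple bond in the reactant, is a double bond in the product. The nitrogen-sulfur bond is single on both sides, and the three-membered ring of the cyclopropyl group stays intact.

The product `CC[C@:7]1(C2CC2)[O:1][C:9](C)=[N:6][S:3]1` has a new five-membered ring, closed by C9-O1 and S3-C7. C7 now bears the ethyl group, the cyclopropyl group, O1 and S3, and it is drawn with a defined configuration. C9 bears the methyl group, O1 and the double bond to N6, and the formal charges are gone.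

Gas phase, electronic energies, barriers from the separated molecules; the geometries come from B3LYP-D3(BJ)/def2-SVP. Between B3LYP-D3(BJ)/def2-SVP and B3LYP-D3(BJ)/def2-TZVP this step's barrier moves by +2.9 kcal/mol: from 5.2 kcal/mol to 8.1 kcal/mol. Of its class 42 steps are computed alike: for them that move has a median of +3.3 kcal/mol, and eight of ten lie between +2.3 kcal/mol and +4.1 kcal/mol: this step lies inside that span. A next step of this class computed alike: its barrier at B3LYP-D3(BJ)/def2-SVP plus the class's median, give or take 1.0 kcal/mol, is what to expect at B3LYP-D3(BJ)/def2-TZVP: it held in eight of ten or more of these steps. On this step itself 5.2 kcal/mol with the median added gives 8.5 kcal/mol, 0.4 kcal/mol from the 8.1 kcal/mol at B3LYP-D3(BJ)/def2-TZVP: within that allowance; without the median added the miss is 2.9 kcal/mol; this step is one of the 42 steps counted.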